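`C/[N:2]=[CH:3]/[O:8][C:1](=O)C1CCCC1`

Beside the reacting atoms the structures show a methyl group on N2, one hydrogen on C3, and on C1 a carbonyl oxygen and a cyclopentane ring: `C/[N:2]=[CH:3]/[O:8][C:1](=O)C1CCCC1>>C[N:2]([CH:3]=[O:8])[C:1](=O)C1CCCC1`.

The step drawn here, read from left to right, is a Mumm rearrangement.

The reactant is one neutral molecule in which the reacting atoms N2, C3, O8 and C1 form an open chain, joined in that sequence. N2 carries its methyl group and a double bond to C3. C3 has three neighbours: N2, O8 and its hydrogen. O8 has two neighbours, with a single bond to C3 on one side and a single bond to C1 on the other. C1 is an acyl carbon, and the five-membered ring is attached to it through a ring carbon that takes part in none of the changes. Reactant and product are isomers: the step takes in no other molecule and gives off none. N2 and O8 are both attached to C3, so the acyl group passes between two neighbours of the same carbon.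

Four bonds change in the drawn structures. N2-C1 forms. O8-C1 breaks. C3-O8 rises to a double bond, and C3-N2 drops to a single bond. The carbonyl oxygen on C1, the methyl group, the hydrogen on C3 and the cyclopentane ring keep their places as drawn. The product is an imide: N2 now bears the methyl group and two carbonyl carbons, C3 as a formyl carbon with its hydrogen and O8, and C1 with its ring.

Counted from the reactant at its lowest located minimum: electronic energies, gas phase, geometries from B3LYP-D3(BJ)/def2-SVP throughout. 20.8 kcal/mol at B3LYP/def2-SVP, 19.2 kcal/mol at B3LYP-D3(BJ)/def2-SVP: this step's barrier moves by -1.6 kcal/mol between the two. Its class, 110 steps computed alike, has a median of -1.0 kcal/mol for that change, with eight of ten from -2.0 kcal/mol to +0.3 kcal/mol: this step lies inside that span. The barrier at B3LYP/def2-SVP with the class's median added came within 1.3 kcal/mol of the barrier at B3LYP-D3(BJ)/def2-SVP in eight of ten or more of these steps: allow for as much on a next step of the class. For this step too the sum came within the allowance: 19.8 kcal/mol, 0.6 kcal/mol from its barrier at B3LYP-D3(BJ)/def2-SVP; without the median added the miss is 1.6 kcal/mol; this step is one of the 110 steps counted.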